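The bonds that have to be made and broken are read from the labelled reaction: `CC(C)O/[C:5]([CH:6]=[CH2:9])=[CH:1]/[CH:8]=[C:3]=O>>CC(C)O[C:5]1=[CH:6][CH2:9][C:3](=O)[CH:8]=[CH:1]1`. As drawn, from left to right, this step is a six-electron ring closure of a dienylketene to a cyclohexa-2,4-dienone. The reactant is an open chain of six carbon atoms, running C9, C6, C5, C1, C8, C3, with an oxygen on C3 at one end and a methylene group, C9, at the other. C9 and C6 make up a vinyl group, and C6 bears one hydrogen and is attached to C5. C5 bears no hydrogen; it carries the isopropoxy group through its oxygen and is doubly bonded to C1. C1 and C8 each bear one hydrogen. C8 is doubly bonded to C3, the ketene carbon, which bears no hydrogen and is doubly bonded to its oxygen. The configuration drawn at C1-C5 places C6 and C8 on the same side of that double bond, with the isopropoxy oxygen on the side opposite C8. One bond forms: C3-C9, between the ketene carbon and the methylene carbon at the other end of the chain. No bond breaks as drawn, and the remaining changes are changes of order. C3-C8 drops to a single bond, C1-C5 drops to a single bond, and C6-C9 drops to a single bond. C8-C1 rises to a double bond, and C5-C6 rises to a double bond. No hydrogen changes its atom, and the isopropoxy group stays on C5. The product holds a new ring of six carbon atoms, closed by C3-C9. In it C3 is a ketone carbon bonded to C8 and C9, C9 is a ring methylene, and C5 bears the isopropoxy group on the ring double bond to C6. Both barriers count from the reactant at its lowest located minimum, at B3LYP-D3(BJ)/def2-SVP, with geometries and harmonic frequencies of that level, as an ideal gas at 298.15 K and 1 atm; in this class one molecule passes through the saddle point. From electronic to Gibbs free energy a barrier adds three changes: zero-point energy, thermal enthalpy, and entropy times minus the temperature. This reaction's barrier: 13.1 kcal/mol in electronic energy, 14.3 kcal/mol in free energy; the correction is +1.2 kcal/mol. One molecule keeps its translation and nearly all its rotation: the entropy term alone comes to +2.2 kcal/mol. 66 reactions of the class are counted: their median correction is +1.3 kcal/mol, and four of five run from +0.7 kcal/mol to +2.1 kcal/mol; here it lies inside that range. For a further reaction of the class: its electronic barrier plus 1.3 kcal/mol, margin 0.8 kcal/mol: enough in at least four of five counted reactions. This reaction's own sum, 14.4 kcal/mol, misses the computed 14.3 kcal/mol by 0.1 kcal/mol: inside the margin.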